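How high is the barrier of the step `C[C@@H:5]1[CH:2]=[C:4](c2ccccc2Cl)[CH2:8][C:9](=O)[O:3]1>>C/[CH:5]=[CH:2]/[C:4](c1ccccc1Cl)=[CH2:8].O=[C:9]=[O:3]`, and how does its value depend on the kind of energy quoted?

The reactant is a six-membered ring that holds an ester group. C5 carries the methyl group and is bonded to the ring oxygen O3. C4 carries the ortho-chlorophenyl group and shares the ring double bond with C2. C8 is a methylene carbon between C4 and the carbonyl carbon C9, which is bonded to O3. As drawn, C8-C9 and C5-O3 break. C8-C4 and C2-C5 each rise to a double bond, C4-C2 drops to a single bond, and O3-C9 rises to a double bond in the carbon dioxide.

As drawn, from left to right, this step is a retro-hetero-Diels-Alder loss of carbon dioxide from a 3,6-dihydro-2-pyranone to a diene.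

The forecaster reasoned that the aryl group on C4 should extend the partial allylic character across C5, C2 and C4. It reasoned that the methyl group on C5 should help the new double bond there. The forecaster judged that both groups would lower the barrier. It argued that breaking a carbon-oxygen and a carbon-carbon sigma bond in one step would remain intrinsically demanding. The forecaster reasoned that carbon dioxide and the conjugated aryl diene should roughly offset the two lost sigma bonds, and that the aryl conjugation would tip the reaction energy to the favourable side.

For the energies, what follows is electronic energy at ωB97M-V/def2-TZVP on geometries from B3LYP-D3(BJ)/def2-SVP in the gas phase wherever nothing else is named, with each barrier counted from the reactant at its lowest located minimum. The calculation finds a barrier in electronic energy above the reactant at its lowest located minimum at ωB97M-V/def2-TZVP//B3LYP-D3(BJ)/def2-SVP in the gas phase that comes to 38.9 kcal/mol. On the height of the saddle point, the blind forecast of 36.0 kcal/mol for the barrier in electronic energy above the reactant at its lowest located minimum at ωB97M-V/def2-TZVP//B3LYP-D3(BJ)/def2-SVP in the gas phase was 2.9 kcal/mol too low.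

The answer now depends on the kind of energy. The zero-point term comes first, and with it the saddle point stands at a barrier in electronic energy with zero-point energy above the reactant at its lowest located minimum at ωB97M-V/def2-TZVP//B3LYP-D3(BJ)/def2-SVP in the gas phase that comes to 36.6 kcal/mol. Next comes the enthalpy, with a barrier in enthalpy above the reactant at its lowest located minimum at ωB97M-V/def2-TZVP//B3LYP-D3(BJ)/def2-SVP in the gas phase that comes to 36.7 kcal/mol. The harmonic treatment of the free energy yields a barrier in free energy (harmonic, 1 atm) above the reactant at its lowest located minimum at ωB97M-V/def2-TZVP//B3LYP-D3(BJ)/def2-SVP in the gas phase that comes to 37.1 kcal/mol. The treatment of the low modes after Grimme yields a barrier in free energy (low modes after Grimme, 1 atm) above the reactant at its lowest located minimum at ωB97M-V/def2-TZVP//B3LYP-D3(BJ)/def2-SVP in the gas phase that comes to 36.6 kcal/mol.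

The standard state of a free energy is the reference pressure or concentration assigned to every species, for dissolved species a fixed concentration rather than a fixed gas pressure. The harmonic figure on the concentration scale is a barrier in free energy (harmonic, 1 M) above the reactant at its lowest located minimum at ωB97M-V/def2-TZVP//B3LYP-D3(BJ)/def2-SVP in the gas phase that comes to 37.1 kcal/mol. The low-mode figure on that scale is a barrier in free energy (low modes after Grimme, 1 M) above the reactant at its lowest located minimum at ωB97M-V/def2-TZVP//B3LYP-D3(BJ)/def2-SVP in the gas phase that comes to 36.6 kcal/mol.

The step leads to the diene and carbon dioxide. The path closes with a reaction energy of 0.1 kcal/mol in electronic energy between the minima at the two ends of the path at B3LYP-D3(BJ)/def2-SVP in the gas phase. The same two minima carry a reaction energy of 1.3 kcal/mol in electronic energy between the minima at the two ends of the path at ωB97M-V/def2-TZVP//B3LYP-D3(BJ)/def2-SVP in the gas phase. The separated molecules give a reaction energy of 3.1 kcal/mol in electronic energy between the separate, relaxed molecules of the two sides at ωB97M-V/def2-TZVP//B3LYP-D3(BJ)/def2-SVP in the gas phase. The blind forecast of -3.0 kcal/mol for the reaction energy in electronic energy between the separate, relaxed molecules of the two sides at ωB97M-V/def2-TZVP//B3LYP-D3(BJ)/def2-SVP in the gas phase was 6.1 kcal/mol too low.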